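What has to happen in the step `C[C:3]1=[C:8](c2cccc([N+](=O)[O-])c2)[CH2:11][CH:6]=[CH:5][CH2:9]1>>C[c:3]1[c:8](-c2cccc([N+](=O)[O-])c2)[cH:11][cH:6][cH:5][cH:9]1.[H][H]`, and how high is its barrier?

Start with the three bonds that change outright: H11-H9 forms, H11-C11 breaks and C9-H9 breaks. Those labels tell you where to look in the reactant. It is a six-membered ring with two methylene carbons, C11 and C9, and each of them carries one of the hydrogens that leave: H11 is on C11, H9 is on C9. Each methylene carbon also holds a second hydrogen, which stays in place as the one ring hydrogen on that carbon in the product.

Now walk round the ring from C9: C3, C8, C11, C6, C5, and back to C9. Two ring atoms lie between C9 and C11 on either way round, C3 and C8 on one side, C5 and C6 on the other. Those pairs carry the two double bonds as drawn, C8-C3 and C5-C6. C3 bears the methyl group, and C8 bears a phenyl ring with a nitro group at its meta position. Neither substituent has a bond on the list of changes, and both stand on the same carbons in the product.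

Next, take H11 and H9 out of the drawing and look at what the ring has to do. C11-C8, C11-C6, C3-C9 and C9-C5, all single bonds as drawn in the reactant, gain double-bond character. C8-C3 and C5-C6 give up double-bond character. The ring that results is the benzene ring of the product, with the methyl group and the nitrophenyl group on neighbouring carbons, and the second product is molecular hydrogen, made of H11 and H9. The reactant alone supplies both products. What remains to ask is the cost of the saddle point that joins this ring to those two products.

Each number in a solvent rests on single points at the gas-phase geometries, in electronic energy at B3LYP-D3(BJ)/def2-SVP, and is set against the gas phase; the barrier is counted from the minimum at the reactant end of the path; up to 0.5 kcal/mol counts as about the same. For this step the calculation finds a barrier of 45.3 kcal/mol in the gas phase. For acetonitrile, the conductor-like model lowers the barrier by 0.4 kcal/mol; SMD lowers it by 0.2 kcal/mol: both count as about the same as in the gas phase. For toluene, the conductor-like model lowers the barrier by 0.2 kcal/mol; SMD leaves it unchanged to the tenth of a kcal/mol: both count as about the same as in the gas phase. Acetonitrile and toluene leave the barrier about where the other does, 0.2 kcal/mol apart, both in the conductor-like model. By charge is meant the IAO charge. The named atoms are the ring carbons C3, C8, C11, C6, C5 and C9 and the hydrogens H11 and H9; at them H11-H9 forms, H11-C11 and C9-H9 break, and the ring bonds between those carbons change their order. The named atoms bear 0.35 e less charge, whatever its sign, at the transition state than at the reactant end of the path. In every 100 steps computed alike whose named atoms bear over 0.10 e less charge, signs aside, at the transition state, acetonitrile in the conductor-like model lowers the barrier in 31, raises it in 34 and leaves it about the same in 35: this step belongs to the 35 with about the same barrier; in SMD acetonitrile leaves this step's barrier about the same.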